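How high is the barrier when the ketene `O=[C:2]=[CH:3]Br` adds to the aldehyde `[O:4]=[CH:1]c1cccs1`, and what does "the barrier" mean for this one saddle point?

C3 carries the bromine and a hydrogen and is doubly bonded to C2, which carries the ketene oxygen. C1 is the aldehyde carbon, joined to the thiophene ring and doubly bonded to O4. The C3-C1 bond forms and the C2-O4 bond forms, while C3-C2 drops to a single bond and C1-O4 drops to a single bond. The product `O=C1O[C@H](c2cccs2)[C@H]1Br` has a four-membered ring.

The forecaster reasoned that O4 would attack the electrophilic C2 and that negative charge would gather on the enolate-like fragment while positive charge would develop on C1. It reasoned that the bromine should stabilise the negative charge by induction. It also reasoned that the thiophene ring should stabilise the positive charge through its sulfur lone pair. Both groups were expected to lower the barrier. The forecaster argued that the step should keep a barrier because ring closure would demand a distorted approach. For the reaction energy, the forecaster reasoned that exchanging the pi bonds for new sigma bonds should release energy. It expected the four-membered ring and the loss of the ketene's cumulated system to give part of that back, mistaking that system for a net stabilisation when a ketene is in fact high in energy.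

Energies are given in electronic energy at ωB97M-V/def2-TZVP//B3LYP-D3(BJ)/def2-SVP in the gas phase, unless something else is named, and a barrier is counted from the separated molecules. For this addition, the calculation gives a barrier of 17.2 kcal/mol in electronic energy above the separated molecules at ωB97M-V/def2-TZVP//B3LYP-D3(BJ)/def2-SVP in the gas phase. On the barrier, the blind forecast of 22.0 kcal/mol for the barrier in electronic energy above the separated molecules at ωB97M-V/def2-TZVP//B3LYP-D3(BJ)/def2-SVP in the gas phase came out 4.8 kcal/mol too high. The step as a whole has a -31.9 kcal/mol reaction energy in electronic energy between the separate, relaxed molecules of the two sides at ωB97M-V/def2-TZVP//B3LYP-D3(BJ)/def2-SVP in the gas phase. The blind forecast of -25.0 kcal/mol for the reaction energy in electronic energy between the separate, relaxed molecules of the two sides at ωB97M-V/def2-TZVP//B3LYP-D3(BJ)/def2-SVP in the gas phase came out 6.9 kcal/mol too high.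

Now the same saddle point in other kinds of energy. Zero-point energy comes first, with a barrier of 18.8 kcal/mol in electronic energy with zero-point energy above the separated molecules at ωB97M-V/def2-TZVP//B3LYP-D3(BJ)/def2-SVP in the gas phase. The enthalpy of activation is the difference in enthalpy between the saddle point and the separated molecules. For this step it appears as a barrier of 18.1 kcal/mol in enthalpy above the separated molecules at ωB97M-V/def2-TZVP//B3LYP-D3(BJ)/def2-SVP in the gas phase. Free energy comes next, with a barrier of 31.3 kcal/mol in free energy (harmonic, 1 atm) above the separated molecules at ωB97M-V/def2-TZVP//B3LYP-D3(BJ)/def2-SVP in the gas phase. Treating the low modes after Grimme gives a barrier of 32.2 kcal/mol in free energy (low modes after Grimme, 1 atm) above the separated molecules at ωB97M-V/def2-TZVP//B3LYP-D3(BJ)/def2-SVP in the gas phase. A change of standard state brings a barrier of 29.4 kcal/mol in free energy (harmonic, 1 M) above the separated molecules at ωB97M-V/def2-TZVP//B3LYP-D3(BJ)/def2-SVP in the gas phase and a barrier of 30.3 kcal/mol in free energy (low modes after Grimme, 1 M) above the separated molecules at ωB97M-V/def2-TZVP//B3LYP-D3(BJ)/def2-SVP in the gas phase.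

The level of theory is the remaining thing that varies here. With the saddle point and the minima on both sides kept as optimised at B3LYP-D3(BJ)/def2-SVP, the barrier in electronic energy above the separated molecules in the gas phase comes to 10.0 kcal/mol at B3LYP-D3(BJ)/def2-SVP, 12.8 kcal/mol at B3LYP-D3(BJ)/def2-TZVP, 15.5 kcal/mol at ωB97X-D/def2-SVP, 17.7 kcal/mol at ωB97X-D/def2-TZVP and 17.2 kcal/mol at ωB97M-V/def2-TZVP. Step by step, in electronic energy in the gas phase, the change from B3LYP-D3(BJ)/def2-SVP to B3LYP-D3(BJ)/def2-TZVP//B3LYP-D3(BJ)/def2-SVP raises the barrier, counted from the separated molecules, by 2.7 kcal/mol. Next, in electronic energy in the gas phase, the change from B3LYP-D3(BJ)/def2-SVP to ωB97X-D/def2-SVP//B3LYP-D3(BJ)/def2-SVP raises the barrier, counted from the separated molecules, by 5.5 kcal/mol. Finally, in electronic energy in the gas phase, the change from B3LYP-D3(BJ)/def2-SVP to ωB97X-D/def2-TZVP//B3LYP-D3(BJ)/def2-SVP raises the barrier, counted from the separated molecules, by 7.7 kcal/mol.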